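Let us begin with what the drawing shows. The diene `Cl[C:8]1=[CH:9][CH:2]=[CH:4]C1` is a five-membered carbon ring, and its chlorine stands on C8, one terminus of the diene unit; the other terminus, C4, bears only hydrogen and is tied to C8 through the ring methylene. The partner `O=C1C=CC(=O)[CH:1]=[C:5]1F` is a six-membered ring with two carbonyl groups. Its reacting double bond is C1-C5: C5 carries the fluorine, C1 carries hydrogen, and each of them sits next to a carbonyl carbon. The second double bond of that ring has no label and stays as drawn.

We write the whole step as `Cl[C:8]1=[CH:9][CH:2]=[CH:4]C1.O=C1C=CC(=O)[CH:1]=[C:5]1F>>O=C1C=CC(=O)[C@@H:1]2[C@@:8]3(Cl)C[C@H:4]([CH:2]=[CH:9]3)[C@:5]12F`. Two bonds form: C8-C1 is a new bond, and C4-C5 is a new bond. Within the diene, C8-C9 drops to a single bond, C2-C4 drops to a single bond, and C9-C2 rises to a double bond. In the quinone ring, C1-C5 drops to a single bond. At the saddle point the reacting atoms form a ring of six atoms, and its shape is endo. The chlorinated carbon joins the carbon with hydrogen, and the fluorinated carbon joins the unsubstituted diene end, which gives `O=C1C=CC(=O)[C@@]2(F)[C@H]3C=C[C@](Cl)(C3)[C@@H]12`.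

The saddle point and the minima on both sides were optimised at B3LYP-D3(BJ)/def2-SVP in the gas phase; every other level we bring in is a single point on those structures. What we want to learn at this board: how high is the barrier, and how does that answer depend on the level we ask?

For the bookkeeping, energies are given in electronic energy at B3LYP-D3(BJ)/def2-SVP in the gas phase, unless something else is named, and a barrier is counted from the separated molecules.

Now the barriers: with the saddle point and the minima on both sides kept as optimised at B3LYP-D3(BJ)/def2-SVP, the barrier in electronic energy above the separated molecules in the gas phase comes to 6.1 kcal/mol at B3LYP-D3(BJ)/def2-SVP, 7.8 kcal/mol at M06-2X/6-311+G(d,p) and 11.4 kcal/mol at ωB97X-D/6-311+G(d,p).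

The reaction energies deserve their own line. At the level of the geometries we have a reaction energy in electronic energy between the separate, relaxed molecules of the two sides at B3LYP-D3(BJ)/def2-SVP in the gas phase that comes to -23.3 kcal/mol. The next level yields a reaction energy in electronic energy between the separate, relaxed molecules of the two sides at M06-2X/6-311+G(d,p)//B3LYP-D3(BJ)/def2-SVP in the gas phase that comes to -27.9 kcal/mol. The third level yields a reaction energy in electronic energy between the separate, relaxed molecules of the two sides at ωB97X-D/6-311+G(d,p)//B3LYP-D3(BJ)/def2-SVP in the gas phase that comes to -27.5 kcal/mol.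

Then the shifts of the barrier against the geometry's own level, in the same order. Going from B3LYP-D3(BJ)/def2-SVP to M06-2X/6-311+G(d,p)//B3LYP-D3(BJ)/def2-SVP, in electronic energy in the gas phase, raises the barrier, counted from the separated molecules, by 1.8 kcal/mol. Going from B3LYP-D3(BJ)/def2-SVP to ωB97X-D/6-311+G(d,p)//B3LYP-D3(BJ)/def2-SVP, in electronic energy in the gas phase, raises the barrier, counted from the separated molecules, by 5.3 kcal/mol.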